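Notes on the silylene step. Start at the reactant end of the path, with every bond as drawn in the two partners: the silylene `CO[Si:6]OC` and the hydrosilane `COc1ccccc1[SiH3:8]`. The whole step on one line: `CO[Si:6]OC.COc1ccccc1[SiH3:8]>>COc1ccccc1[SiH2:8][SiH:6](OC)OC`. As drawn, from left to right, this step is an insertion of a silylene into the Si-H bond of a hydrosilane.

Read the left side. Si6 is bonded to two oxygen atoms, one from each methoxy group, and to nothing else, so it has two bonds as drawn. Si8 stands on a six-membered benzene ring and carries three hydrogens, H8 among them. Nothing in the drawing marks H8 out from the other two hydrogens on Si8; the label only tracks the one that moves. A methoxy group sits on the ring carbon next to the one that bears Si8, so two of the six ring carbons carry substituents and they are neighbours.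

Now the right side. Si6 has four bonds: two to the oxygens, one to Si8, one to the former H8. Si8 has the ring, two hydrogens and its new bond to Si6. The product is a chain of two silicon atoms with the ring at one end and the two methoxy groups at the other. The list of changes: Si6-Si8 forms, Si6-H8 forms, Si8-H8 breaks. Two bonds form, one breaks, and H8 passes from Si8 to Si6. The methoxy groups and the ring keep their bonds in the drawing. So everything to track happens among three atoms: Si6, Si8 and H8.

Conventions, for later me: unless something else is named, an energy here is an electronic energy at B3LYP-D3(BJ)/def2-SVP in the gas phase and a barrier is counted from the complex of the two partners. Also, the bond orders are of Wiberg's kind, in the IAO basis.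

What are the distances among Si6, Si8 and H8 on the way up? 51% of the way along the stretch of the path in which the bonds change, the electronic energy at B3LYP-D3(BJ)/def2-SVP in the gas phase lies 15.1 kcal/mol above the complex of the two partners; Si6-Si8 measures 2.80 Å (bond order 0.19), Si6-H8 measures 2.00 Å (0.18), Si8-H8 measures 1.50 Å (0.77).

Where does the transition state lie? The transition state is reached at 83% of the stretch of the path in which the bonds change. How high does the path go there? The calculation gives a barrier of 31.7 kcal/mol in electronic energy above the complex of the two partners at B3LYP-D3(BJ)/def2-SVP in the gas phase. Beside it stands a barrier of 29.1 kcal/mol in electronic energy above the complex of the two partners at ωB97M-V/def2-TZVP//B3LYP-D3(BJ)/def2-SVP in the gas phase.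

And how far have the bonds come at that point? Judged by how far the bond changes have come at the transition state, 66% on average (under 40% early, over 60% late), the transition state is late; the per cent of the stretch says where it lies on the way, which is another measure. Along the path the bonds change in one stage.

Look again at H8 and the two silicon atoms Si6 and Si8, on the product side of the saddle point. 99% of the way along the stretch of the path in which the bonds change, the electronic energy at B3LYP-D3(BJ)/def2-SVP in the gas phase lies 19.8 kcal/mol above the complex of the two partners; Si6-Si8 measures 2.32 Å (bond order 0.92), Si6-H8 measures 1.57 Å (0.76), Si8-H8 measures 2.22 Å (0.07). Careful: at 99% of that stretch the path is not yet at its end: the energy there lies 40.6 kcal/mol above the minimum at the product end of the path. The calculation has a reaction energy of -20.8 kcal/mol in electronic energy between the minima at the two ends of the path at B3LYP-D3(BJ)/def2-SVP in the gas phase.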